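Let me start with what stays put. In both reactions the azide `[N-]=[N+]=Nc1ccc(F)cc1` meets a terminal alkyne, and in both the inner alkyne carbon carries a methylene. I write out one case, the 2-pyridyl member: `Fc1ccc([N:3]=[N+:5]=[N-:1])cc1.c1ccc(C[C:6]#[CH:4])nc1>>Fc1ccc(-[n:3]2[n:5][n:1][cH:4][c:6]2Cc2ccccn2)cc1`. Two bonds form, N3-C6 and N1-C4, and a ring of five atoms closes. N3 is the azide nitrogen on the fluorophenyl ring. N1 is the terminal azide nitrogen. C6 is the inner alkyne carbon, C4 the terminal one.

Now the one change. One partner is `[CH:4]#[C:6]Cc1ccccn1`, the other is `[CH:4]#[C:6]CCOC(C)=O`. On the methylene at C6 stands either a 2-pyridyl ring or an acetoxymethyl group. C6 gains a bond, the methylene sits next to it, and the varied group sits one atom further off. That group touches no reacting atom.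

So I have three questions. What does this change do to the barrier? What do the two transition states look like? Where does each reaction end?

I fix the setting: the setting, unless another is named: electronic energy, ωB97M-V/def2-TZVP//B3LYP-D3(BJ)/def2-SVP, the gas phase, with a barrier measured from the separated molecules. I take the barrier now. From the acetoxymethyl member to the 2-pyridyl member the barrier in electronic energy above the separated molecules at ωB97M-V/def2-TZVP//B3LYP-D3(BJ)/def2-SVP in the gas phase goes down by 2.5 kcal/mol, from 19.4 kcal/mol to 16.9 kcal/mol.

On to the two transition states, and I pin down my terms: by bond order is meant the Wiberg bond order in the IAO basis, by charge the IAO charge, at B3LYP-D3(BJ)/def2-SVP. Where does each one stand on the path? The transition state is early in both members.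

C6 holds the methylene. The bond to ask about is N3-C6. How far has it come, and how far has N1-C4 come at the terminal end of the alkyne? What charge sits on each of the four atoms? How evenly do the two bonds change? The two members are about the same in the mean share of their change in bond order that the two forming bonds have made, the charge on N3, the charge on N1, the charge on C6, the charge on C4 and the synchronicity, all at the transition state.

Where does each reaction end? The reaction energy in electronic energy between the separate, relaxed molecules of the two sides at ωB97M-V/def2-TZVP//B3LYP-D3(BJ)/def2-SVP in the gas phase for the acetoxymethyl member, -73.1 kcal/mol, and that for the 2-pyridyl member, -72.9 kcal/mol, are about the same.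

I turn to the level used for the geometries. There, the barrier in electronic energy above the separated molecules at B3LYP-D3(BJ)/def2-SVP in the gas phase for the 2-pyridyl member, 10.3 kcal/mol, is lower than that for the acetoxymethyl member, 12.5 kcal/mol.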